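`C[C:1](=[O:8])[C@H:6](C1CC1)[Si:7](C)(C)C`

The carbonyl carbon C1 carries a methyl group and the oxygen O8. Its neighbour C6 carries a cyclopropyl group, one hydrogen and Si7, the silicon of a trimethylsilyl group. The step as drawn is `C[C:1](=[O:8])[C@H:6](C1CC1)[Si:7](C)(C)C>>C/[C:1]([O:8][Si:7](C)(C)C)=[CH:6]\C1CC1`. As drawn, from left to right, this step is a 1,3-shift of a silyl group from carbon to oxygen.

Which bonds change? Si7-O8 forms and Si7-C6 breaks. C1-O8 drops to a single bond and C6-C1 rises to a double bond. The cyclopropyl group, the methyl group on C1 and the three methyl groups on Si7 keep their bonds as drawn.

What would one expect from these structures alone? The forecaster reasoned that oxygen would bind silicon strongly. It assumed that silicon would readily expand its coordination. The lone pair on O8 should approach Si7 while Si7-C6 should loosen. The forecaster expected Si7-O8 to change before Si7-C6. The cyclic arrangement of C6, C1, O8 and Si7 should keep the barrier up. The forecaster reasoned that the product should lie clearly below the reactant. It judged that this drive would balance the cyclic arrangement and place the transition state midway. It expected a single transition state with no intermediate, so that the path would run in one continuous stage.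

From here the calculation speaks. Barriers are counted from the minimum at the reactant end of the path; unless something else is named they are given in electronic energy, in the gas phase, at B3LYP-D3(BJ)/def2-SVP. Bond orders are Wiberg bond orders in the IAO basis and charges are IAO charges. How do the two bonds at Si7 stand on the way up? 26% into the stretch of the path in which the bonds change, the electronic energy at B3LYP-D3(BJ)/def2-SVP in the gas phase stands at 22.9 kcal/mol above the minimum at the reactant end of the path; Si7-O8 is 2.25 Å long (bond order 0.18), Si7-C6 is 2.08 Å long (0.67).

Where does the transition state lie? The transition state lies at 52% of the stretch of the path in which the bonds change. The atoms to look at there are Si7, O8 and C6: 52% into the stretch of the path in which the bonds change, the electronic energy at B3LYP-D3(BJ)/def2-SVP in the gas phase stands at 31.8 kcal/mol above the minimum at the reactant end of the path; Si7-O8 is 1.98 Å long (bond order 0.41), Si7-C6 is 2.29 Å long (0.35). The blind forecast that the transition state would be central holds: judged by how far the bond changes have come at the transition state, 54% on average (under 40% early, over 60% late), the transition state is central; the per cent of the stretch says where it lies on the way, which is another measure.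

Do the two bonds at silicon change together or one after the other? At the transition state, Si7-C6 and Si7-O8 are about equally far along. Si7-O8 is half changed at 50% of the stretch of the path in which the bonds change, and Si7-C6 is half changed at 49% of that stretch. On the sequence, the blind forecast that Si7-O8 would change before Si7-C6 along the path stays open: the calculation does not settle it.

How high is the barrier? The calculation gives a 28.7 kcal/mol barrier in electronic energy above the minimum at the reactant end of the path at ωB97M-V/def2-TZVP//B3LYP-D3(BJ)/def2-SVP in the gas phase. Beside it stands a 31.8 kcal/mol barrier in electronic energy above the minimum at the reactant end of the path at B3LYP-D3(BJ)/def2-SVP in the gas phase. The blind forecast of 27.0 kcal/mol for the barrier in electronic energy above the minimum at the reactant end of the path at B3LYP-D3(BJ)/def2-SVP in the gas phase lies 4.8 kcal/mol under the calculated value.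

And the shape of the path? The blind forecast that the path would run in one stage holds: the path has a single stage.

At 52% of the stretch of the path in which the bonds change the path is not yet at its end: the energy there lies 40.5 kcal/mol above the minimum at the product end of the path. The step as drawn has a reaction energy in electronic energy between the minima at the two ends of the path at B3LYP-D3(BJ)/def2-SVP in the gas phase that comes to -8.7 kcal/mol.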